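`C=[CH:9][NH:6][C:3]#[C:5][NH2:1]`

Two bonds carry this rearrangement: C9-C3 forms and N6-C9 breaks. In the reactant `C=[CH:9][NH:6][C:3]#[C:5][NH2:1]` the vinyl carbon C9 is attached to N6, and N6 is attached to the alkyne carbon C3. In the product `[H]/[N:6]=[C:3](\[C-:5]=[NH2+:1])[CH:9]=C` the vinyl group stands on C3 itself, so it has passed from nitrogen to the neighbouring carbon. As drawn, C3-C5 drops from a triple to a single bond, N6-C3 rises to a double bond, and N1-C5 rises to a double bond as well, with a formal negative charge on C5 and a formal positive charge on N1. The whole change reads `C=[CH:9][NH:6][C:3]#[C:5][NH2:1]>>[H]/[N:6]=[C:3](\[C-:5]=[NH2+:1])[CH:9]=C`.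

At the saddle point, three of the five labelled atoms form a ring, and a bond that changes lies outside that ring. The saddle point and the minima on both sides were optimised at B3LYP-D3(BJ)/def2-SVP in the gas phase; the other levels are single points on those structures.

What remains open is a matter of numbers. How high is the barrier of such a shift of a vinyl group? By how much does the number differ when another level is applied to the same stationary points? A convention is needed for the energies: barriers are counted from the minimum at the reactant end of the path; unless something else is named they are given in electronic energy, in the gas phase, at B3LYP-D3(BJ)/def2-SVP.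

The shifts are taken in turn, beginning with the level that keeps the basis set of the optimisation. Set against B3LYP-D3(BJ)/def2-SVP, B3LYP/def2-SVP//B3LYP-D3(BJ)/def2-SVP raises the barrier, counted from the minimum at the reactant end of the path, by 1.1 kcal/mol, both in electronic energy in the gas phase. Next comes the level with another functional and another basis set. Set against B3LYP-D3(BJ)/def2-SVP, ωB97M-V/def2-TZVP//B3LYP-D3(BJ)/def2-SVP raises the barrier, counted from the minimum at the reactant end of the path, by 2.3 kcal/mol, both in electronic energy in the gas phase.

The barriers themselves can then be set side by side: with the saddle point and the minima on both sides kept as optimised at B3LYP-D3(BJ)/def2-SVP, the barrier in electronic energy above the minimum at the reactant end of the path in the gas phase comes to 61.3 kcal/mol at B3LYP-D3(BJ)/def2-SVP, 62.5 kcal/mol at B3LYP/def2-SVP and 63.6 kcal/mol at ωB97M-V/def2-TZVP.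

The reaction energies are treated in the same sequence of levels. For the optimisation level the calculation finds a reaction energy of 7.3 kcal/mol in electronic energy between the minima at the two ends of the path at B3LYP-D3(BJ)/def2-SVP in the gas phase. The next single point yields a reaction energy of 8.4 kcal/mol in electronic energy between the minima at the two ends of the path at B3LYP/def2-SVP//B3LYP-D3(BJ)/def2-SVP in the gas phase. The remaining one has a reaction energy of 4.0 kcal/mol in electronic energy between the minima at the two ends of the path at ωB97M-V/def2-TZVP//B3LYP-D3(BJ)/def2-SVP in the gas phase.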